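What happens, bond by bond, in the step `FC(F)(F)c1ccc([C:2](=[S:3])[O:1][c:7]2ccccc2)cc1>>FC(F)(F)c1ccc([C:2]([S:3][c:7]2ccccc2)=[O:1])cc1`, and what energy does it take?

C7-S3 has to form and C7-O1 has to break. C7 is a ring carbon of the unsubstituted phenyl group, and it stands on O1 in the reactant and on S3 in the product. O1 and S3 both sit on C2, the carbon that also carries the other aromatic ring, which has the trifluoromethyl group para to C2. In the drawn structures, O1-C2 rises to a double bond and C2-S3 drops to a single bond.

As drawn, from left to right, this step is a 1,3 shift of an aryl group from oxygen to sulfur in O-aryl thiono compounds.

The bond orders are of Wiberg's kind, in the IAO basis and the charges are IAO charges, at B3LYP-D3(BJ)/def2-SVP.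

The drawing leaves several things open. How long are the two bonds to C7 at the saddle point, how far has each come there, and where does that point lie between reactant and product?

For the lengths, the optimised structure has lengths of 2.30 Å for C7-S3 and 1.88 Å for C7-O1 at the transition state. For comparison, the path starts with C7-O1 measuring 1.39 Å at the reactant end of the path and ends with C7-S3 measuring 1.78 Å at the product end of the path. This saddle point has a single imaginary frequency of 573i cm-1. Which of the two bonds carries the motion of that mode? Of the stretching of the two forming and breaking bonds in the imaginary mode, C7-O1 makes up 72%.

Now the bond orders. The transition state has a C7-S3 bond order of 0.53 at the transition state and a C7-O1 bond order of 0.42. The two bonds to C2 appear there with an O1-C2 bond order of 1.45 and a C2-S3 bond order of 1.36. Measured against the two ends of the path, C7-S3 has made 52% of its change in bond order, and C7-O1 has made 56% of its change in bond order. C7-O1 and C7-S3 are about equally far along at the transition state. The calculation puts a synchronicity of 0.96 at the transition state on this structure. The two forming and breaking bonds have made 54% of their change in bond order on average at the transition state. The saddle point is central, and the path runs in one stage.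

Which of O1 and S3 takes up electrons on the way to the saddle point? The reactant has O1 with a charge of -0.28 e at the reactant end of the path and S3 with a charge of -0.13 e. The transition state has O1 with a charge of -0.37 e at the transition state and S3 with a charge of -0.04 e.

That leaves the energy: how high is the barrier, and where does the step end? The level is ωB97M-V/def2-TZVP//B3LYP-D3(BJ)/def2-SVP in the gas phase, the energies are given in electronic energy and a barrier is counted from the minimum at the reactant end of the path, unless something else is named. The calculation gives a barrier that comes to 43.8 kcal/mol in electronic energy above the minimum at the reactant end of the path at ωB97M-V/def2-TZVP//B3LYP-D3(BJ)/def2-SVP in the gas phase. Beyond the saddle point comes a reaction energy of -10.9 kcal/mol in electronic energy between the minima at the two ends of the path at ωB97M-V/def2-TZVP//B3LYP-D3(BJ)/def2-SVP in the gas phase.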